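The problem as set: take the step `C[N:2](C)[C:8](=O)[CH:4](C)[O:6]N>>C[N:2](C)[CH:4](C)[C:8](=O)[O:6]N`, in which one molecule is rebuilt into one isomer. How high is the barrier, and how long are the four changing bonds at the transition state? For the convention, the level is B3LYP-D3/TZVP in the gas phase and the energies are given in electronic energy, unless something else is named; a barrier is counted from the reactant as the data set optimised it on its own. The RGD1 data set reports no path followed from this saddle point at a DFT level; it assigned the saddle point to this reaction with a trained classifier; the energies, at B3LYP-D3/TZVP, are the set's own, and the bond orders and charges are ours, at B3LYP-D3(BJ)/def2-SVP on the set's geometries.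

The solution begins with the drawn structures. In the reactant `C[CH:4]([O:6]N)[C:8](=O)[N:2](C)C` the carbonyl carbon C8 carries the dimethylamino nitrogen N2, and its neighbour C4 carries a methyl group and the oxygen O6, which in turn bears an amino group. In the product `C[CH:4]([C:8](=O)[O:6]N)[N:2](C)C` the two heteroatoms have changed places. N2 now sits on C4 and O6 sits on C8. Four bonds have to change between the two pictures. C4-N2 forms and C8-O6 forms. C4-O6 breaks and N2-C8 breaks. The four reacting atoms make up a ring of four at the saddle point.

How high should such a swap come out? The forecaster pictured both heteroatoms bridging the two carbons in a tight ring of four. It reasoned that giving up N2-C8 would cost the stabilisation that the nitrogen lone pair gives to the carbonyl group. It thought that the incoming oxygen could make up for that only in part. It expected the methyl group on C4 to help only slightly with the positive character there. The forecaster concluded that the barrier would be very high for a bond reorganisation.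

The calculation gives a barrier of 75.4 kcal/mol in electronic energy at B3LYP-D3/TZVP in the gas phase (above the reactant as the data set optimised it on its own). On the height of the barrier: the blind forecast of 58.0 kcal/mol for the barrier in electronic energy at B3LYP-D3/TZVP in the gas phase (above the reactant as the data set optimised it on its own) came out 17.4 kcal/mol too low. The two sides of the equation can be set against each other as well, and the calculation gives a reaction energy in electronic energy at B3LYP-D3/TZVP in the gas phase (between the molecules of the two sides, each as the data set optimised it on its own) that comes to -0.3 kcal/mol. For the way back it gives a 75.7 kcal/mol reverse barrier in electronic energy at B3LYP-D3/TZVP in the gas phase (above the product as the data set optimised it on its own).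

What does the ring look like at the saddle point? The forecaster expected a fairly even exchange at C8. It thought that the bond to the departing nitrogen would be strongly stretched. It guessed that the new bond to oxygen would be long too, though somewhat shorter than the nitrogen one.

The calculated saddle point shows C4-N2 at 2.28 Å and C8-O6 at 1.59 Å and C4-O6 at 2.24 Å and N2-C8 at 1.48 Å at the transition state. On the bond from C8 to oxygen: the forecast of 1.93 Å for C8-O6 came out 0.34 Å too long. On the bond from C8 to nitrogen: the forecast of 1.99 Å for N2-C8 came out 0.51 Å too long.

How far has each bond changed there? For the terms used, by bond order is meant the Wiberg bond order in the IAO basis, by charge the IAO charge, at B3LYP-D3(BJ)/def2-SVP on the data set's geometries. At the carbonyl carbon, C8-O6 has made 60% of its change in bond order at the transition state, and N2-C8 has made 28% of its change in bond order. At the saturated carbon, C4-O6 has made 76% of its change in bond order, and C4-N2 has made 31% of its change in bond order. For the two breaking bonds, the bond order of N2-C8 at the transition state, 0.88, is larger than that of C4-O6, 0.25. For the two forming bonds, the bond order of C8-O6 at the transition state, 0.64, is larger than that of C4-N2, 0.30. As a gauge of evenness the calculation gives a synchronicity of 0.73 at the transition state. For the ring as a whole, on average the four forming and breaking bonds stand at 49% of their change in bond order at the transition state, and this is a central transition state.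

In short: a barrier of 75.4 kcal/mol in electronic energy at B3LYP-D3/TZVP in the gas phase (above the reactant as the data set optimised it on its own); C4-N2 at 2.28 Å and C8-O6 at 1.59 Å and C4-O6 at 2.24 Å and N2-C8 at 1.48 Å at the transition state.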